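In `CC[C:3](C)=[N+:4]=[N-:7].C[CH:1]=[CH2:2]>>CC[C@:3]1(C)[N:4]=[N:7][CH2:2][C@H:1]1C`, the bonds to be made are C3-C1 and N7-C2, and those that drop to a single bond are C3-N4 and C1-C2. As drawn, from left to right, this step is a 1,3-dipolar cycloaddition of a diazo compound to an alkene. No bond breaks outright: every pair of atoms bonded in the reactants stays bonded in the product, no hydrogen moves and no atom leaves. In the diazo compound, C3 carries a methyl group and an ethyl group and no hydrogen, and a double bond joins it to N4. N4 bears a formal positive charge and is joined by another double bond to N7, the end atom of the chain, which bears a formal negative charge. The two charges cancel, and the molecule is neutral overall. The alkene is propene: C1 carries one hydrogen and a methyl group, C2 is a methylene end, and a double bond joins the two. C3 and N7 are the two ends of the unit C3, N4, N7, and C1 and C2 are the two ends of the alkene. The step as drawn pairs these ends in one particular way: C3 bonds to the methyl-bearing carbon C1, and N7 bonds to the methylene end C2. The product holds a new five-membered ring of C3, N4, N7, C2 and C1, with a double bond between the two adjacent nitrogens and no formal charges. C3 now bears its methyl and ethyl groups and the ring bonds to N4 and C1, C1 bears a methyl group and a hydrogen, and C2 is a ring methylene. C3 and C1 are stereocentres, each drawn with a defined configuration. Counted from the separated molecules: electronic energies, gas phase, geometries from B3LYP-D3(BJ)/def2-SVP throughout. This step's barrier reads 15.9 kcal/mol at M06-2X/def2-TZVP and 14.5 kcal/mol at ωB97M-V/def2-TZVP, a move by -1.4 kcal/mol. The class's own record, 633 steps computed alike: a median move of -1.5 kcal/mol, eight of ten from -2.0 kcal/mol to -0.9 kcal/mol: this step lies inside that span. The barrier at M06-2X/def2-TZVP with the class's median added came within 0.6 kcal/mol of the barrier at ωB97M-V/def2-TZVP in eight of ten or more of these steps: allow for as much on a next step of the class. For this step the sum is 14.4 kcal/mol and the barrier at ωB97M-V/def2-TZVP 14.5 kcal/mol: 0.1 kcal/mol apart, within the allowance.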